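`C[C:8]1(O)N[C:5]1=O.O=[C:4]=[NH:6]>>C[C:8]1(O)N[C:5](=O)[NH:6][C:4]1=O`

As drawn, a three-membered lactam ring that bears a methyl and a hydroxyl group meets a small cumulene with an imine end and a carbonyl end. The product is a five-membered ring with two carbonyl groups. Read off the drawing, C8-C4 forms, N6-C5 forms and C8-C5 breaks. By name, partner A is `C[C:8]1(O)N[C:5]1=O`, which bears C5 and C8, and partner B is `[NH:6]=[C:4]=O`, which bears C4 and N6.

For the starting point of the ring opening, where the path begins, the two partners lie side by side in one complex.

Bond by bond, the Wiberg order (IAO basis, at B3LYP-D3(BJ)/def2-SVP) at the reactant end of the path, then at the transition state, then at the product end: C8-C4 0.00, 0.10, 0.88; N6-C5 0.00, 0.60, 1.01; C8-C5 0.89, 0.65, 0.00; N6-C4 2.04, 1.55, 1.17.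

N6-C5 joins the nitrogen of partner B to the ring carbonyl carbon of partner A, and C8-C4 joins the hydroxyl-bearing carbon to the central carbon of partner B. In the calculation, of the bonds that form or break, N6-C5, which forms, has come furthest at the transition state, 59% of its change in bond order, and C8-C4, which forms, least, 11%.

Over the bonds that form or break (C8-C4, N6-C5 and C8-C5), and not over those that only change their order, the synchronicity at the transition state comes to 0.58; at 1 all of them would have gone through the same share of their change in bond order.

Atom by atom, the IAO charge, at B3LYP-D3(BJ)/def2-SVP, in e at the reactant end of the path, the transition state, the product end: C8 0.28, 0.22, 0.28; C5 0.40, 0.42, 0.51; N6 -0.47, -0.36, -0.34; C4 0.49, 0.54, 0.42.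

N6 is the nitrogen end of partner B, bonded to one hydrogen and to the central carbon C4. On the computed charges, among the labelled atoms N6 has become more positive by 0.11 e on the way to the transition state, more than any other.

For the three heavy atoms of the cumulene and its hydrogen as one group, partner B as a whole bears a net charge of +0.21 e at the transition state: it has given up that much negative charge to the other partner.

The Wiberg orders of an atom's own changing bonds, summed at the reactant end of the path, then at the transition state, then at the product end: N6 (N6-C5 and N6-C4): 2.04, 2.15, 2.18, with a value at the transition state that is neither its lowest nor its highest by as much as 0.10.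

For the insertion of partner B into the three-membered ring the calculation gives a barrier in electronic energy above the separated molecules at ωB97M-V/def2-TZVP//B3LYP-D3(BJ)/def2-SVP in the gas phase that comes to 46.2 kcal/mol.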